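What does this ketene do with this aldehyde, how high is the barrier, and how far does that figure shift from one surrounding to another?

Begin with the groups, just as they are drawn. In the ketene `CO[C:9](C)=[C:2]=O`, C9 carries a methoxy group and a methyl group and is double-bonded to C2. C2 is double-bonded in turn to its own oxygen, and it bears nothing else. In the aldehyde `FC(F)C[CH:1]=[O:6]`, C1 carries one hydrogen and a methylene group and is double-bonded to O6. That methylene group leads on to a carbon with two fluorines and one hydrogen, so the fluorines stand two carbons away from C1.

Now set the product beside them: `CO[C@@:9]1(C)[C:2](=O)[O:6][C@@H:1]1CC(F)F`. Every atom of both starting molecules is still there, and the product is a single molecule. It is a four-membered ring, a lactone. Going round it, one meets C9, C2, O6 and C1, and then C9 again. Reading across the drawings, C9-C1 forms, C2-O6 forms, C9-C2 drops to a single bond, and C1-O6 drops to a single bond. C2 keeps its outer oxygen and is now the carbonyl carbon of the ring, while O6 is the ring oxygen. The methoxy and methyl groups stay on C9, and the hydrogen and the fluorinated chain stay on C1. C9 and C1 are both stereocentres in the product, and the drawing fixes one configuration at each.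

All four bond changes belong to this one step, and it has one saddle point. So the next question is how high that saddle point lies.

No structure was relaxed in a solvent: each number there rests on single points at the gas-phase geometries and is set against the gas phase; energies are electronic, at B3LYP-D3(BJ)/def2-SVP, the barrier counted from the complex of the two partners; 0.5 kcal/mol or less counts as about the same.

The calculation gives this ring closure a barrier of 16.5 kcal/mol in the gas phase.

In acetonitrile the conductor-like model raises the barrier by 0.3 kcal/mol and SMD raises it by 0.5 kcal/mol: both count as about the same as in the gas phase.

In toluene the conductor-like model raises the barrier by 0.2 kcal/mol and SMD raises it by 0.5 kcal/mol: both count as about the same as in the gas phase.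

In the conductor-like model the barrier comes out about the same in acetonitrile and in toluene: 0.1 kcal/mol apart.

Charges are IAO charges.

The labelled atoms are C9 and C2 of the ketene and C1 and O6 of the aldehyde, where C9-C1 and C2-O6 form and C9-C2 and C1-O6 drop to single bonds.

Signs aside, the labelled atoms bear 0.12 e more charge at the transition state than at the reactant end of the path.

In every 100 steps computed alike whose labelled atoms bear over 0.10 e more charge, signs aside, at the transition state, acetonitrile in the conductor-like model lowers the barrier in 64, raises it in 16 and leaves it about the same in 20: this step belongs to the 20 with about the same barrier; in SMD acetonitrile leaves this step's barrier about the same.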